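The ring to look at is the one formed by the five reacting atoms at the saddle point of `CC(C)/[CH:2]=[S+:5]/[O-:1].CO/[CH:9]=[CH:7]/C>>CO[C@H:9]1[C@H:2](C(C)C)[S:5][O:1][C@@H:7]1C`: C2, S5, O1, C7 and C9. The step drawn here, read from left to right, is a 1,3-dipolar cycloaddition of a sulfine (a thiocarbonyl oxide) to an alkene. This sulfine has two forms, and this step starts from the one with the larger group on carbon across from the oxygen; its barrier and reaction energy count from that form alone.

Reading the drawing atom by atom, the left-hand partner has an isopropyl group on C2, a double bond from C2 to S5, a formal plus charge on S5 and a formal minus charge on O1. The alkene carries a methoxy group on C9 and a methyl group on C7. Two bonds form: C2-C9 is one new bond and O1-C7 is the other. C2-S5 drops to a single bond, and C9-C7 drops to a single bond. The saddle point is endo, with the methyl group on C7 as the reference group.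

The saddle point and the minima on both sides were optimised at B3LYP-D3(BJ)/def2-SVP. Every other level named below is a single point on those geometries. For anyone weighing up this step, three questions are open. How high is the barrier? How much energy does the step give out? And how far apart do these numbers stand from one level to the next?

Here the level is B3LYP-D3(BJ)/def2-SVP in the gas phase, energies are told in electronic energy and a barrier is measured from the separated molecules, save where something else is named. The climb from the two partners to the saddle point comes out as a 10.4 kcal/mol barrier at B3LYP-D3(BJ)/def2-SVP in the gas phase, in electronic energy, above the separated molecules. For the whole step, from the two partners to the ring product `CO[C@@H]1[C@@H](C)OS[C@H]1C(C)C`, the calculation gives a reaction energy of -42.7 kcal/mol at B3LYP-D3(BJ)/def2-SVP in the gas phase, in electronic energy, between the separate, relaxed molecules of the two sides.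

Start with a swap of basis set alone. The single points with the other basis set yield an 11.2 kcal/mol barrier at B3LYP-D3(BJ)/6-31G(d)//B3LYP-D3(BJ)/def2-SVP in the gas phase, in electronic energy, above the separated molecules. For the whole step, the same single points yield a reaction energy of -41.6 kcal/mol at B3LYP-D3(BJ)/6-31G(d)//B3LYP-D3(BJ)/def2-SVP in the gas phase, in electronic energy, between the separate, relaxed molecules of the two sides. In electronic energy in the gas phase, the change from B3LYP-D3(BJ)/def2-SVP to B3LYP-D3(BJ)/6-31G(d)//B3LYP-D3(BJ)/def2-SVP moves the barrier, counted from the separated molecules, by 0.8 kcal/mol: the two values count as about the same.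

Now come levels with other names. The next single points yield an 18.6 kcal/mol barrier at PBE0-D3(BJ)/def2-TZVP//B3LYP-D3(BJ)/def2-SVP in the gas phase, in electronic energy, above the separated molecules, and for the whole step they yield a reaction energy of -33.3 kcal/mol at PBE0-D3(BJ)/def2-TZVP//B3LYP-D3(BJ)/def2-SVP in the gas phase, in electronic energy, between the separate, relaxed molecules of the two sides. In electronic energy in the gas phase, the change from B3LYP-D3(BJ)/def2-SVP to PBE0-D3(BJ)/def2-TZVP//B3LYP-D3(BJ)/def2-SVP raises the barrier, counted from the separated molecules, by 8.2 kcal/mol.

Another set of single points yields a 22.2 kcal/mol barrier at M06-2X/def2-TZVP//B3LYP-D3(BJ)/def2-SVP in the gas phase, in electronic energy, above the separated molecules. The whole step there comes out as a reaction energy of -35.2 kcal/mol at M06-2X/def2-TZVP//B3LYP-D3(BJ)/def2-SVP in the gas phase, in electronic energy, between the separate, relaxed molecules of the two sides. In electronic energy in the gas phase, the change from B3LYP-D3(BJ)/def2-SVP to M06-2X/def2-TZVP//B3LYP-D3(BJ)/def2-SVP raises the barrier, counted from the separated molecules, by 11.8 kcal/mol.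

One level remains, and its single points yield an 18.5 kcal/mol barrier at ωB97X-D/6-311+G(d,p)//B3LYP-D3(BJ)/def2-SVP in the gas phase, in electronic energy, above the separated molecules. Its figure for the whole step is a reaction energy of -41.7 kcal/mol at ωB97X-D/6-311+G(d,p)//B3LYP-D3(BJ)/def2-SVP in the gas phase, in electronic energy, between the separate, relaxed molecules of the two sides. In electronic energy in the gas phase, the change from B3LYP-D3(BJ)/def2-SVP to ωB97X-D/6-311+G(d,p)//B3LYP-D3(BJ)/def2-SVP raises the barrier, counted from the separated molecules, by 8.1 kcal/mol.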